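Both paths in this case begin from the same two molecules. One is the azide `Fc1cccc([N:1]=[N+:4]=[N-:5])c1`, in which N1 is bonded to the fluorophenyl ring, N4 is the central nitrogen and N5 is the terminal one. The other is the alkene `CCO[C:7](C)=[CH2:6]`, in which C7 carries an ethoxy group and a methyl group, while C6 is a methylene end. Each path joins the two outer nitrogens, N1 and N5, to the two carbons of the carbon-carbon double bond, and each closes a five-membered ring holding N1, N4, N5, C6 and C7. In both, the double bond between C6 and C7 drops to a single bond, and N1-N4 drops to a single bond. As computed, each path passes through a transition state in which the reacting atoms form a ring of five atoms.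

The paths part over which nitrogen meets which carbon. On the path named substituted carbon at terminal nitrogen, drawn as `Fc1cccc([N:1]=[N+:4]=[N-:5])c1.CCO[C:7](C)=[CH2:6]>>CCO[C@:7]1(C)[N:5]=[N:4][N:1](c2cccc(F)c2)[CH2:6]1`, N1-C6 forms and N5-C7 forms, giving `CCO[C@@:7]1(C)[CH2:6][N:1](c2cccc(F)c2)[N:4]=[N:5]1`. Here the carbon bearing the ethoxy group is bonded to N5, and the methylene end is bonded to the nitrogen bearing the aryl ring. On the path named substituted carbon at substituted nitrogen, drawn as `Fc1cccc([N:1]=[N+:4]=[N-:5])c1.CCO[C:7](C)=[CH2:6]>>CCO[C@@:7]1(C)[N:1](c2cccc(F)c2)[N:4]=[N:5][CH2:6]1`, N1-C7 forms and N5-C6 forms, giving `CCO[C@]1(C)CN=NN1c1cccc(F)c1`. In this ring the carbon bearing the ethoxy group and the nitrogen bearing the aryl ring are neighbours. The two rings are regioisomers of one another.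

For the discussion that comes, the charges are IAO charges and the bond orders are of Wiberg's kind, in the IAO basis, at B3LYP-D3(BJ)/def2-SVP. Three questions are open. How far have the new bonds come at each transition state? How high is each barrier? Do the charges on the reacting atoms differ between the two transition states?

Begin with the pairing of N1 to C6 and N5 to C7. Its saddle point has lengths of 2.14 Å for N1-C6 and 2.20 Å for N5-C7 at the transition state of the substituted carbon at terminal nitrogen path. The other pairing, N1 to C7 and N5 to C6, has lengths of 2.32 Å for N1-C7 and 2.03 Å for N5-C6 at the transition state of the substituted carbon at substituted nitrogen path. Which of these two new bonds has come further? N5-C6 is further along than N1-C7 at the transition state of the substituted carbon at substituted nitrogen path. And where do the two saddle points stand along their paths? The transition state is early in both paths.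

The next question is the height of each barrier. The setting, unless another is named: electronic energy, ωB97M-V/def2-TZVP//B3LYP-D3(BJ)/def2-SVP, the gas phase, with a barrier measured from the separated molecules. In the calculation, from the substituted carbon at substituted nitrogen path to the substituted carbon at terminal nitrogen path the barrier in electronic energy above the separated molecules at ωB97M-V/def2-TZVP//B3LYP-D3(BJ)/def2-SVP in the gas phase goes up by 8.3 kcal/mol, from 18.8 kcal/mol to 27.1 kcal/mol. The substituted carbon at substituted nitrogen path is favoured over the substituted carbon at terminal nitrogen path, of the paths computed. For comparison, the barrier in electronic energy above the separated molecules at B3LYP-D3(BJ)/def2-SVP in the gas phase on the substituted carbon at substituted nitrogen path, 11.3 kcal/mol, is lower than that on the substituted carbon at terminal nitrogen path, 19.7 kcal/mol. The two ring products can be set side by side as well: the reaction energy in electronic energy between the separate, relaxed molecules of the two sides at ωB97M-V/def2-TZVP//B3LYP-D3(BJ)/def2-SVP in the gas phase on the substituted carbon at terminal nitrogen path, -28.6 kcal/mol, is higher than that on the substituted carbon at substituted nitrogen path, -30.8 kcal/mol.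

What remains is the charge at the two saddle points, taken one atom at a time. Start with the terminal nitrogen: the charge on N5 at the transition state of the substituted carbon at terminal nitrogen path, -0.20 e, is more negative than that at the transition state of the substituted carbon at substituted nitrogen path, -0.16 e. Next come the two carbons of the former double bond. At the saddle point of the pairing of N1 to C6, the calculation places a charge of -0.27 e on C6 at the transition state of the substituted carbon at terminal nitrogen path and a charge of 0.21 e on C7. At the other saddle point the same two atoms carry a charge of -0.35 e on C6 at the transition state of the substituted carbon at substituted nitrogen path and a charge of 0.28 e on C7. Then comes the nitrogen bearing the aryl ring: the charge on N1 at the transition state of the substituted carbon at substituted nitrogen path, -0.24 e, is more negative than that at the transition state of the substituted carbon at terminal nitrogen path, -0.16 e. Does the charge on N1 go along with the barrier in this pair?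

In this pair the lower barrier in electronic energy above the separated molecules at ωB97M-V/def2-TZVP//B3LYP-D3(BJ)/def2-SVP in the gas phase goes with the more negative charge on N1 at the transition state.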